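Bonds to make and break in `CC[C:5]#[CH:1].C[S:3][OH:9]>>CC/[CH:5]=[CH:1]/[S@@:3](C)=[O:9]`: C1-S3 and C5-H9 form, O9-H9 breaks. The step drawn here, read from left to right, is a syn addition of a sulfenic acid to an alkyne over five centres, giving the vinyl sulfoxide. Partner A is `[CH:1]#[C:5]CC`, which bears C1 and C5, and partner B is `C[S:3][OH:9]`, which bears S3, H9 and O9.

Reading the structures: C5 carries the ethyl group, C1 is the terminal alkyne carbon with its own hydrogen, and S3 carries a methyl group and O9. H9 starts on O9 and ends on C5, S3 ends on C1, C1-C5 drops from a triple to a double bond, and O9 stays on S3, with that sulfur-oxygen link drawn double in the product. Open questions for later me: how far has each of the three bonds moved at the saddle point, do the two bonds at H9 change as one, which partner gives electrons, and what does it cost to bend each partner into shape?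

The optimised saddle point has 1.46 Å for C5-H9 and 2.35 Å for C1-S3 and 1.16 Å for O9-H9 at the transition state. For comparison, the ends of the path have O9-H9 at 0.98 Å at the reactant end of the path, C5-H9 at 1.10 Å at the product end of the path and C1-S3 at 1.81 Å.

Now progress, where by bond order is meant the Wiberg bond order in the IAO basis, by charge the IAO charge, at B3LYP-D3(BJ)/def2-SVP. C5-H9 has made 37% of its change in bond order at the transition state, and O9-H9 has made 38% of its change in bond order. And the two bonds at H9? At the transition state, O9-H9 and C5-H9 are about equally far along, and along the path O9-H9 and C5-H9 change together. For the new bond to sulfur, C1-S3 has made 47% of its change in bond order at the transition state. On average the three forming and breaking bonds stand at 40% of their change in bond order. Where does that place the transition state? The saddle point is central, and the path has a single stage.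

Which partner gives electrons? Starting with the frontier orbitals, the gap from the HOMO of partner A to the LUMO of partner B at B3LYP-D3(BJ)/def2-SVP, 7.2 eV, and the gap from the HOMO of partner B to the LUMO of partner A at B3LYP-D3(BJ)/def2-SVP, 7.1 eV, are about the same. The charges of the calculation settle the direction: partner B has given up 0.17 e of charge at the transition state, and partner A has taken up 0.17 e of charge at the transition state. On the sulfur there is S3 with a charge of 0.33 e at the reactant end of the path and S3 with a charge of 0.63 e at the transition state.

How high is the barrier? Unless something else is named, barriers are counted from the separated molecules and given in electronic energy, in the gas phase, at ωB97M-V/def2-TZVP//B3LYP-D3(BJ)/def2-SVP. The calculation puts the step at a 16.5 kcal/mol barrier above the separated molecules, in electronic energy at ωB97M-V/def2-TZVP//B3LYP-D3(BJ)/def2-SVP in the gas phase.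

What does the bending cost? The electronic distortion energy of partner A at B3LYP-D3(BJ)/def2-SVP in the gas phase, 19.3 kcal/mol, and that of partner B, 19.2 kcal/mol, are about the same. Splitting the barrier into its parts, the 19.3 kcal/mol of electronic energy to distort partner A, the 19.2 kcal/mol of electronic energy to distort partner B and the electronic interaction energy of -27.6 kcal/mol between them add up to the barrier of 10.9 kcal/mol in electronic energy above the separated molecules at B3LYP-D3(BJ)/def2-SVP in the gas phase.

Where does the step end? The product side lies at a reaction energy of -30.3 kcal/mol between the separate, relaxed molecules of the two sides, in electronic energy at ωB97M-V/def2-TZVP//B3LYP-D3(BJ)/def2-SVP in the gas phase.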